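A: The bonds to make and break stand in the reaction itself: `CC[S@@:1]([CH2:9][CH3:7])=[N:4]S(=O)(=O)c1ccccc1Cl>>[CH2:7]=[CH2:9].CC[S:1][NH:4]S(=O)(=O)c1ccccc1Cl`. H7-N4 forms, H7-C7 breaks and C9-S1 breaks.

B: And C7-C9?

A: C7-C9 rises to a double bond, and S1-N4 drops to a single bond. C7 and C9 leave as `[CH2:7]=[CH2:9]`. S1 keeps its other ethyl group and stays bonded to N4, which now carries the former H7. The sulfonyl group and its chlorinated ring stay on N4, and the second product is `CCSNS(=O)(=O)c1ccccc1Cl`.

B: So one hydrogen passes from carbon to nitrogen while sulfur lets go of carbon. How do you class that?

A: As drawn, from left to right, this step is a syn elimination of a sulfilimine over five centres, the nitrogen taking the beta hydrogen, giving an alkene and a sulfenamide.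

B: Where do the structures come from?

A: The saddle point and the minima on both sides were optimised at B3LYP-D3(BJ)/def2-SVP, in the gas phase. The energies at B3LYP/def2-SVP and PBE0-D3(BJ)/def2-SVP are single points on those same structures.

B: Then the open questions are plain. What does the dispersion term do to the barrier of this step? What does the change to PBE0-D3(BJ)/def2-SVP do? And how high is the barrier at each level?

A: One convention for all that comes: energies are given in electronic energy at B3LYP-D3(BJ)/def2-SVP in the gas phase and a barrier is counted from the reactant at its lowest located minimum, unless something else is named. Take the dispersion term now. At B3LYP-D3(BJ)/def2-SVP, in electronic energy, the D3(BJ) dispersion term moves the barrier, counted from the reactant at its lowest located minimum, by 0.3 kcal/mol: the two values count as about the same.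

B: And the change of level?

A: In electronic energy in the gas phase, the change from B3LYP-D3(BJ)/def2-SVP to PBE0-D3(BJ)/def2-SVP//B3LYP-D3(BJ)/def2-SVP raises the barrier, counted from the reactant at its lowest located minimum, by 2.4 kcal/mol.

B: Those are shifts. How high is the barrier itself?

A: In the calculation, the barrier in electronic energy above the reactant at its lowest located minimum in the gas phase, always with the saddle point and the minima on both sides as optimised at B3LYP-D3(BJ)/def2-SVP, comes to 23.1 kcal/mol at B3LYP-D3(BJ)/def2-SVP, 23.4 kcal/mol at B3LYP/def2-SVP and 25.5 kcal/mol at PBE0-D3(BJ)/def2-SVP.

B: Now the two sides as separate molecules. What does the reaction energy come to?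

A: The calculation has a reaction energy of 1.9 kcal/mol at B3LYP-D3(BJ)/def2-SVP in the gas phase, in electronic energy, between the separate, relaxed molecules of the two sides. Next stands a reaction energy of -5.5 kcal/mol at B3LYP/def2-SVP//B3LYP-D3(BJ)/def2-SVP in the gas phase, in electronic energy, between the separate, relaxed molecules of the two sides. The third value is a reaction energy of 6.8 kcal/mol at PBE0-D3(BJ)/def2-SVP//B3LYP-D3(BJ)/def2-SVP in the gas phase, in electronic energy, between the separate, relaxed molecules of the two sides. Outside that comparison, ωB97M-V/def2-TZVP, which benchmarks usually find more accurate, gives this step a barrier of 34.6 kcal/mol on the same geometries.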